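`C/[CH:6]=[CH:9]/[CH-:5][N+:7]#[C:1]c1ccc([N+](=O)[O-])cc1>>C[C@@H:6]1[CH:9]=[CH:5][N:7]=[C:1]1c1ccc([N+](=O)[O-])cc1`

`C/[CH:6]=[CH:9]/[CH-:5][N+:7]#[C:1]C(F)(F)F>>C[C@H:6]1[CH:9]=[CH:5][N:7]=[C:1]1C(F)(F)F`

As drawn, from left to right, either reaction is a 1,5-electrocyclisation of a C-vinyl nitrile ylide.

One change separates the two structures: the group on C1, which is 4-nitrophenyl in the 4-nitrophenyl member and trifluoromethyl in the trifluoromethyl member. The rest of each reactant is the same. Each reactant is built on a five-atom chain, C1, N7, C5, C9, C6, with a methyl group on C6. C1 and N7 are joined by a triple bond, N7 carries a formal plus charge, C5 carries a formal minus charge, and C6 and C9 share a double bond.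

The bond changes are the same in both members. C1-C6 forms and closes the ring; no bond breaks. C9-C6 drops to a single bond and C5-C9 rises to a double bond. C1-N7 is drawn triple in the reactant and double in the product.

The changed group stands directly on C1, one end of the new bond. In the 4-nitrophenyl member, C1 carries a carbon of a benzene ring whose nitro group stands para to that carbon. In the trifluoromethyl member, C1 carries a carbon with three fluorines.

Each product is a five-membered ring of four carbon atoms and one nitrogen atom, with no formal charge in the ring. In it, C6 carries a hydrogen and the methyl group, and C1 keeps the changed group.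

Which barrier is the lower is said only for gaps over 1.0 kcal/mol; no structure is optimised anew for either level: the geometries are those of B3LYP-D3(BJ)/def2-SVP; the barriers are given in electronic energy, in the gas phase; a barrier means, for both members, the height above the reactant at its lowest located minimum.

The 4-nitrophenyl member's barrier stands at 15.5 kcal/mol and the trifluoromethyl member's at 15.9 kcal/mol at B3LYP/def2-SVP; the gap, 0.4 kcal/mol, is too close to call.

For the 4-nitrophenyl member the barrier at B3LYP-D3(BJ)/def2-SVP is 12.5 kcal/mol, for the trifluoromethyl member it is 13.8 kcal/mol, a gap of 1.3 kcal/mol with the 4-nitrophenyl member as the lower.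

The barriers move by -3.0 kcal/mol for the 4-nitrophenyl member and by -2.1 kcal/mol for the trifluoromethyl member between B3LYP/def2-SVP and B3LYP-D3(BJ)/def2-SVP; the gap between the two, counted as the trifluoromethyl member's barrier less the 4-nitrophenyl member's, changes from +0.4 kcal/mol to +1.3 kcal/mol, by 0.9 kcal/mol.

For the 117 pairs counted in this class, which 104 reactions make up, the same change of level moves a barrier by 1.1 kcal/mol in the median and a pair's gap by 0.4 kcal/mol, sizes without sign; eight of ten gaps move by 0.8 kcal/mol or less; the order that is called at B3LYP/def2-SVP, in 61 pairs, stands at B3LYP-D3(BJ)/def2-SVP in 47, is turned round in none and is too close to call in 14; this pair is one of those counted.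

Should a further pair of this class come up, the gap at B3LYP/def2-SVP stands for the gap at B3LYP-D3(BJ)/def2-SVP, give or take 0.8 kcal/mol in eight cases of ten; a single barrier is another matter: its median move, 1.1 kcal/mol, is at least twice the gap's, 0.4 kcal/mol; the 0.8 kcal/mol comes from the spread of the gaps' moves and says nothing of the error of either level.

This pair's gap moves by 0.9 kcal/mol, beyond the allowance of 0.8 kcal/mol; and an order that cannot be called at B3LYP/def2-SVP is called at B3LYP-D3(BJ)/def2-SVP: the lower barrier is the 4-nitrophenyl member's.

How often such an estimate holds was counted on some computed cases of the class; for further cases it may hold less often.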